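Which bonds have to be made and broken in `Fc1c(F)c(F)c([C:6]#[N+:2][S-:4])c(F)c1F.C[C:1]#[C:8]C(F)(F)F>>C[c:1]1[s:4][n:2][c:6](-c2c(F)c(F)c(F)c(F)c2F)[c:8]1C(F)(F)F`, and what barrier does the calculation give for this step? The step drawn here, read from left to right, is a 1,3-dipolar cycloaddition of a nitrile sulfide to an alkyne.

The bonds to be made are C6-C8 and S4-C1, the two new bonds of the step. No bond breaks; C6-N2 and C8-C1 are the two bonds whose order goes down.

The nitrile sulfide `Fc1c(F)c(F)c([C:6]#[N+:2][S-:4])c(F)c1F` holds a chain of three atoms: C6, N2 and S4. C6 is joined to N2 by a triple bond and N2 to S4 by a single bond; N2 carries the formal positive charge and S4 the formal negative charge. C6 also bears a pentafluorophenyl group, a six-membered carbon ring with five fluorine atoms, attached through its one carbon that has no fluorine.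

The alkyne `C[C:1]#[C:8]C(F)(F)F` has C1 and C8 joined by a triple bond. C1 bears a methyl group and C8 a trifluoromethyl group, and neither alkyne carbon carries hydrogen. The two ends of the three-atom chain meet the two ends of the alkyne: C6 goes to C8, the carbon with the trifluoromethyl group, and S4 goes to C1, the carbon with the methyl group. N2 gains no bond to either alkyne carbon and stays between C6 and S4.

The product `C[c:1]1[s:4][n:2][c:6](-c2c(F)c(F)c(F)c(F)c2F)[c:8]1C(F)(F)F` holds a new five-membered ring of S4, N2, C6, C8 and C1, with no formal charge on N2 or S4. In it C1 bears the methyl group, C8 the trifluoromethyl group and C6 the pentafluorophenyl group, while S4 and N2 carry no substituent.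

Counted from the separated molecules: electronic energies, gas phase, geometries from B3LYP-D3(BJ)/def2-SVP throughout. 13.0 kcal/mol at B3LYP/def2-SVP, 3.6 kcal/mol at B3LYP-D3(BJ)/def2-SVP: this step's barrier moves by -9.4 kcal/mol between the two. The class's own record, 298 steps computed alike: a median move of -8.1 kcal/mol, eight of ten from -10.0 kcal/mol to -6.1 kcal/mol: this step lies inside that span. What to allow for on a next step of this class computed alike: 2.0 kcal/mol around the barrier at B3LYP/def2-SVP with the class's median added, as in eight of ten or more of these steps. Tried on this step: 4.9 kcal/mol expected, 3.6 kcal/mol found at B3LYP-D3(BJ)/def2-SVP: off by 1.3 kcal/mol, inside the allowance.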